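`CC(C)[C:4]([C-:8](C#N)[N+:1](c1ccccc1)=[CH2:5])=[O:9]`

The bonds to account for are C5-O9, N1-C5, C4-O9 and C8-C4, in the reaction `CC(C)[C:4]([C-:8](C#N)[N+:1](c1ccccc1)=[CH2:5])=[O:9]>>CC(C)[C:4]1=[C:8](C#N)[N:1](c2ccccc2)[CH2:5][O:9]1`. As drawn, from left to right, this step is a ring closure of an acyl azomethine ylide to a 4-oxazoline.

The reactant is a single open-chain molecule with two formal charges, a plus on N1 and a minus on C8. Its only ring is the phenyl group on N1. The product is a single neutral molecule that has gained a second ring, five-membered and made up of C4, C8, N1, C5 and O9. Both sides hold the same atoms, and none enters or leaves. The new bond C5-O9 closes this ring, joining the methylene end of the reactant to its carbonyl oxygen. N1-C5 drops to a single bond, and the plus drawn on N1 is gone. C4-O9 drops to a single bond, and O9 becomes a ring oxygen bonded to C4 and C5. C8-C4 rises to a double bond, and the minus drawn on C8 is gone. At the reacting atoms, C5 carries two hydrogens, C4 the isopropyl group and C8 the cyano group. The drawn double bond of the product lies inside the ring, between the carbons bearing the isopropyl and cyano groups.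

Both reaction energies are taken between the reactant and the product, each at its lowest located minimum, the reactant side's energy being taken off the product side's; the level is B3LYP-D3(BJ)/def2-SVP in the gas phase, for geometries and harmonic frequencies too; the class is one in which one molecule becomes another; for the free energies every species is an ideal gas at 1 atm and 298.15 K; the entropy term is minus the temperature times the change of entropy, product side less reactant side, a plus sign for entropy lost. This step's reaction energy: -7.1 kcal/mol in electronic energy, -4.6 kcal/mol in free energy; the correction is +2.5 kcal/mol. By itself the entropy term is +1.4 kcal/mol: no molecule is gained or lost, so almost none of the free motion becomes vibration, or vibration free motion; the remaining +1.1 kcal/mol of the correction comes from zero-point energy and thermal enthalpy. Leaving the class aside and counting all 17,607 computed steps in which one molecule becomes another, none larger than 26 non-hydrogen atoms, the correction has a median of +0.1 kcal/mol, and four in five lie between -1.6 kcal/mol and +3.1 kcal/mol; for any such step of a class not counted here the rule by the count of molecules lets the electronic reaction energy stand as the estimate; margin 3.0 kcal/mol. Counting this class alone, 55 steps give a median correction of +1.3 kcal/mol, four in five between +0.8 kcal/mol and +1.8 kcal/mol; the step told here stands over that range. With the class known, add 1.3 kcal/mol to a further step's electronic reaction energy to get the one in free energy, with a margin of 0.5 kcal/mol, the greatest distance from the median inside that range; at least four in five of the counted steps lie within it; what the margin covers is the correction's spread, not the error of a reaction energy. Here the rule by the count of molecules leaves -7.1 kcal/mol as it stands, and the calculation gives -4.6 kcal/mol: a gap of 2.5 kcal/mol, inside that rule's margin of 3.0 kcal/mol. By the class's median, -7.1 kcal/mol plus 1.3 kcal/mol, the estimate for this step is -5.8 kcal/mol: a gap of 1.2 kcal/mol to the computed -4.6 kcal/mol, outside the class's margin of 0.5 kcal/mol; here the class's rule comes nearer.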